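On seeing the two structures, the forecaster thought of a methyl group handed from oxygen to the neighbouring nitrogen within one molecule. The reactant is `CO/N=N/O`, written with labels as `O/N=[N:7]/[O:9][CH3:8]`, and the product is `C/[N+]([O-])=N\O`, written with labels as `O/N=[N+:7](/[O-:9])[CH3:8]`. In the reactant the methyl carbon C8 is bonded to O9, and O9 is bonded to N7. In the product C8 is bonded to N7, which carries a formal positive charge, and O9 carries a formal negative charge. Between the two pictures C8-N7 forms and C8-O9 breaks. The three reacting atoms make a three-membered ring at the saddle point, and the hydroxyl group on the other nitrogen appears unchanged on both sides.

The forecaster reasoned that a methyl group has no lone pair and no pi system with which to bridge two atoms. It reasoned that the bridging carbon would therefore be an electron-poor and almost flat fragment between two electronegative atoms, and that the small ring would allow only poor overlap. The lone pair on nitrogen was thought to help by taking up the migrating group, and the oxygen was thought to carry its negative charge well next to a cationic nitrogen. Even with that help, the forecaster expected an intrinsically costly shift. On geometry, the forecaster pictured the carbon as nearly symmetric between its two partners, so that both partial bonds should be stretched and close to each other in length. The carbon-oxygen contact was expected to be somewhat the shorter of the two, since the forecaster judged oxygen the smaller atom and the breaking bond the one still partly intact. The forecaster argued that the constraints of the three-membered arrangement should fix the position of the transition state, and it guessed a central one.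

Now the geometry of the saddle point. The calculation gives C8-N7 at 1.86 Å and C8-O9 at 1.99 Å at the transition state. The guess that the carbon-oxygen contact would be the shorter of the two does not hold. A word on definitions is needed here: charges are IAO charges and bond orders are Wiberg bond orders in the IAO basis, at B3LYP-D3(BJ)/def2-SVP on the data set's geometries. At the migrating carbon the calculation gives a C8-N7 bond order of 0.47 at the transition state and a C8-O9 bond order of 0.35. On the share of change in each bond: C8-N7 has made 51% of its change in bond order, and C8-O9 has made 68% of its change in bond order. For the pair as a whole, the two forming and breaking bonds have made 60% of their change in bond order on average. The charges that the calculation gives are 0.10 e on N7, -0.18 e on C8 and -0.41 e on O9.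

The question of height comes next, and it needs a convention: barriers are counted from the reactant as the data set optimised it on its own; unless something else is named they are given in electronic energy, in the gas phase, at B3LYP-D3/TZVP. Bond orders and charges are ours, at B3LYP-D3(BJ)/def2-SVP on the geometries of the RGD1 data set; the energies are that set's own, at B3LYP-D3/TZVP; the set assigned the saddle point to this reaction with a trained classifier, and it reports no path followed from it at a DFT level. For the forward direction the calculation gives a 72.7 kcal/mol barrier in electronic energy at B3LYP-D3/TZVP in the gas phase (above the reactant as the data set optimised it on its own). Between the two sides it gives a reaction energy of 2.5 kcal/mol in electronic energy at B3LYP-D3/TZVP in the gas phase (between the molecules of the two sides, each as the data set optimised it on its own). For the way back it gives a 70.1 kcal/mol reverse barrier in electronic energy at B3LYP-D3/TZVP in the gas phase (above the product as the data set optimised it on its own).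

The verdicts can be taken item by item. On the position of the saddle point: the blind forecast that the transition state would be central holds: the saddle point is central. On the forming bond: the blind forecast of 2.05 Å for C8-N7 at the transition state was 0.19 Å too long. On the breaking bond: the forecast of 1.95 Å for C8-O9 was 0.04 Å too short, which counts as a hit. On the barrier: the blind forecast of 52.0 kcal/mol for the barrier in electronic energy at B3LYP-D3/TZVP in the gas phase (above the reactant as the data set optimised it on its own) was 20.7 kcal/mol too low.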